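Look at the reactant with me, `[H]/N=[C:1]1\[CH:4]=[C:5](C)[CH2:2]1`, and read off what is drawn. You have a ring of four carbon atoms. C1 carries an exocyclic imine nitrogen, which bears one hydrogen. C4 has a single hydrogen and is drawn with a double bond to C5. C5 carries the methyl group. C2 is the methylene corner, joined to C5 on one side and to C1 on the other.

Now the product, `C[C:5]([CH:4]=[C:1]=N)=[CH2:2]`. What has happened to the ring? It is gone. The bond C2-C1 breaks. The bond C2-C5 rises to a double bond, which makes C2 a terminal methylene end. The bond C5-C4 drops to a single bond. The bond C1-C4 rises to a double bond, so C1 now stands between two double bonds, one to C4 and one to nitrogen. At the transition state the reacting atoms form a ring of four atoms.

What would you say from the structures alone? A forecaster who saw no number tried it. The forecaster reasoned that the stretching of the ring bond and the turning of the methylene hydrogens would be one coupled, continuous motion, so that the path should run in one stage. It reasoned that the breaking bond would be stretched but still partly intact at the top, and it expected the methylene group to be only partly turned there, so that the transition state should be central. On the height, the forecaster thought that the imine nitrogen and the growing cumulated unit could take up electron density from the breaking bond. It expected this to put the barrier a little below that of a plain cyclobutene opening. The forecaster judged that the methyl group on C5 should matter little for the barrier.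

Now we walk the path from the reactant end. Two conventions come along: energies are given in electronic energy at B3LYP-D3(BJ)/def2-SVP in the gas phase, unless something else is named, and a barrier is counted from the minimum at the reactant end of the path; and the bond orders are of Wiberg's kind, in the IAO basis.

Where does the ring bond stand near the middle of the walk? Keep your eye on the methylene corner and the imine carbon: at 49% of the stretch of the path in which the bonds change the electronic energy at B3LYP-D3(BJ)/def2-SVP in the gas phase is 34.9 kcal/mol above the minimum at the reactant end of the path, with C2-C1 at 2.08 Å (bond order 0.54).

And where is the top? In the calculation, the transition state comes at 55% of the stretch of the path in which the bonds change. On its position, the blind forecast that the transition state would be central holds: judged by how far the bond changes have come, the transition state is central.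

How high is it? The climb comes out as a barrier of 35.3 kcal/mol in electronic energy above the minimum at the reactant end of the path at B3LYP-D3(BJ)/def2-SVP in the gas phase. On the same geometries the second method yields a barrier of 38.1 kcal/mol in electronic energy above the minimum at the reactant end of the path at ωB97M-V/def2-TZVP//B3LYP-D3(BJ)/def2-SVP in the gas phase. As for the height, the blind forecast of 31.0 kcal/mol for the barrier in electronic energy above the minimum at the reactant end of the path at B3LYP-D3(BJ)/def2-SVP in the gas phase was 4.3 kcal/mol too low.

Walk on past the top toward the open chain and look at the same two atoms again: at 76% of the stretch of the path in which the bonds change the electronic energy at B3LYP-D3(BJ)/def2-SVP in the gas phase is 30.0 kcal/mol above the minimum at the reactant end of the path, with C2-C1 at 2.28 Å (bond order 0.25).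

One question is left, the shape of the whole path. The blind forecast that the path would run in one stage holds: the path has a single stage.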